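Student: If one saddle point can be quoted with several barriers, what does "the barrier" of this boron step mean?

Tutor: Start with the bonds, in `C[B@H-:6](c1ccco1)[N+:8](C)=[CH2:7]>>C[B:6](c1ccco1)[N:8](C)[CH3:7]`. H6-C7 forms and B6-H6 breaks. C7-N8 drops to a single bond. On the left, B6 holds a methyl group, a furan ring, H6 and N8, and it carries a formal negative charge, while N8 carries a formal positive charge. On the right both atoms are neutral, B6 holds three groups, and C7 has become a methyl group on N8.

As drawn, from left to right, this step is a hydride shift from boron to carbon in the Lewis adduct of a borane and an imine. The step starts from the Lewis adduct of the borane and the imine, and the B-N bond stays; the saddle point and the path are computed here for that adduct alone, in the gas phase.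

One saddle point lies between those two structures, and three questions are open. How high is it? From which point is the count started? How far does the number move when the level of theory or the surrounding medium is changed?

Let us fix the convention before any energy enters. Unless something else is named, an energy here is an electronic energy at ωB97M-V/def2-TZVP on geometries from B3LYP-D3(BJ)/def2-SVP in the gas phase and a barrier is counted from the reactant at its lowest located minimum. For this step the calculation finds a barrier that comes to 29.5 kcal/mol in electronic energy above the reactant at its lowest located minimum at ωB97M-V/def2-TZVP//B3LYP-D3(BJ)/def2-SVP in the gas phase.

Now the starting point. The path has a minimum at its reactant end, and that minimum is a starting point of its own. From it, the same saddle point has a barrier that comes to 29.2 kcal/mol in electronic energy above the minimum at the reactant end of the path at ωB97M-V/def2-TZVP//B3LYP-D3(BJ)/def2-SVP in the gas phase. Both numbers belong to one saddle point, with two different zeros.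

Next, keep the geometries and change the level. On the geometries optimised at B3LYP-D3(BJ)/def2-SVP, the saddle point's and those of the minima on both sides, the barrier in electronic energy above the reactant at its lowest located minimum in the gas phase comes to 30.3 kcal/mol at B3LYP-D3(BJ)/def2-SVP, 30.8 kcal/mol at B3LYP/6-31G(d), 30.0 kcal/mol at M06-2X/def2-TZVP, 30.0 kcal/mol at ωB97X-D/def2-SVP and 29.5 kcal/mol at ωB97M-V/def2-TZVP. Each of these levels can also be set against the level of the geometry itself, so take three of those pairs in turn. In the first pair, from B3LYP-D3(BJ)/def2-SVP to B3LYP/6-31G(d)//B3LYP-D3(BJ)/def2-SVP the barrier, counted from the reactant at its lowest located minimum, moves by 0.5 kcal/mol: the two values count as about the same; both barriers are in electronic energy in the gas phase. In the second, from B3LYP-D3(BJ)/def2-SVP to M06-2X/def2-TZVP//B3LYP-D3(BJ)/def2-SVP the barrier, counted from the reactant at its lowest located minimum, moves by 0.3 kcal/mol: the two values count as about the same; both barriers are in electronic energy in the gas phase. In the third, from B3LYP-D3(BJ)/def2-SVP to ωB97X-D/def2-SVP//B3LYP-D3(BJ)/def2-SVP the barrier, counted from the reactant at its lowest located minimum, moves by 0.3 kcal/mol: the two values count as about the same; both barriers are in electronic energy in the gas phase.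

Last comes the surrounding medium, with two solvents and two continuum models for each. For one solvent, going from the gas phase to a conductor-like polarizable continuum model of toluene at B3LYP-D3(BJ)/def2-SVP, in electronic energy, raises the barrier, counted from the reactant at its lowest located minimum, by 1.5 kcal/mol, and going from the gas phase to the SMD (solvation model based on density) continuum model of toluene at B3LYP-D3(BJ)/def2-SVP, in electronic energy, raises the barrier, counted from the reactant at its lowest located minimum, by 1.7 kcal/mol. For the second solvent, going from the gas phase to a conductor-like polarizable continuum model of acetonitrile at B3LYP-D3(BJ)/def2-SVP, in electronic energy, raises the barrier, counted from the reactant at its lowest located minimum, by 2.8 kcal/mol, and going from the gas phase to the SMD (solvation model based on density) continuum model of acetonitrile at B3LYP-D3(BJ)/def2-SVP, in electronic energy, raises the barrier, counted from the reactant at its lowest located minimum, by 3.1 kcal/mol.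

Where does the step lead, once H6-C7 has formed? The path ends with a reaction energy that comes to -34.0 kcal/mol in electronic energy between the minima at the two ends of the path at B3LYP-D3(BJ)/def2-SVP in the gas phase. The step closes with a reaction energy that comes to -32.1 kcal/mol in electronic energy between the minima at the two ends of the path at ωB97M-V/def2-TZVP//B3LYP-D3(BJ)/def2-SVP in the gas phase.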